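In `C=[C:2]([O:7]O)/[C:3](C)=[N:9]/C>>C=[C:2]1[N:9](C)[C:3]1(C)[O:7]O` the atom C2 carries a terminal methylene group and, through O7, a hydroperoxy group; its neighbour C3 carries a methyl group and is doubly bonded to N9, which bears a methyl group of its own. In this step a carbon-nitrogen bond forms, a carbon-oxygen bond forms, a carbon-oxygen bond breaks and a carbon-nitrogen double bond becomes a single bond; the steps of its class, steps that start from one molecule, taken from a public data set and computed anew, all share this pattern of bonds between the same elements. The class takes in which changing bonds share an atom and leaves out all else in a structure; in size the members go up to 9 non-hydrogen atoms. The reactant `C=[C:2]([O:7]O)/[C:3](C)=[N:9]/C` is an open chain in which a carbon-carbon double bond and a carbon-nitrogen double bond stand on either side of the single bond between C2 and C3. Two of its heteroatoms occupy neighbouring carbons, O7 on C2 and N9 on C3. The drawing holds one molecule on each side, and reactant and product are neutral isomers of one another. Two bonds form, C2-N9 and C3-O7. In the same step C2-O7 breaks, and C3-N9 drops to a single bond. At the saddle point the reacting atoms form a ring of four atoms. What is new in the product `C=[C:2]1[N:9](C)[C:3]1(C)[O:7]O` is a three-membered ring of C2, C3 and N9, an aziridine in which C2 bears the exocyclic methylene group, C3 bears the methyl and hydroperoxy groups, and N9 bears its methyl group. On geometries from B3LYP-D3(BJ)/def2-SVP throughout: electronic energies in the gas phase, with barriers from the minimum at the reactant end of the path. From B3LYP-D3(BJ)/def2-SVP to ωB97M-V/def2-TZVP this step's barrier goes from 94.4 kcal/mol to 99.4 kcal/mol: by +5.0 kcal/mol. Eight of ten of the 74 steps of its class computed alike show a move between -3.3 kcal/mol and +3.1 kcal/mol, with a median of +0.9 kcal/mol: this step lies over the upper end of that span. The class's median move, +0.9 kcal/mol, is smaller than the allowance, so it is the allowance that counts; what carries over to a next step computed alike is the barrier at B3LYP-D3(BJ)/def2-SVP plus the class's median, with an allowance of 4.2 kcal/mol, as an estimate of the barrier at ωB97M-V/def2-TZVP: the sum lay that near in eight of ten or more of the steps counted. If nothing is added, this step's barrier at B3LYP-D3(BJ)/def2-SVP is 5.0 kcal/mol off the one at ωB97M-V/def2-TZVP; the class's median added gives a sum of 95.3 kcal/mol, 4.1 kcal/mol away: within the allowance; that allowance is the span's longer side from the median: a step can lie beyond the end nearer the median and within the allowance. This step is one of the 74 steps counted.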